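The forecaster pictured the whole step at once: `O=C1CC[N+:1](=[CH2:4])[N-:8]1.C[C:6]#[C:3]c1ccc(F)cc1>>C[C:6]1=[C:3](c2ccc(F)cc2)[CH2:4][N:1]2CCC(=O)[N:8]21`. The step drawn here, read from left to right, is a 1,3-dipolar cycloaddition of an azomethine imine to an alkyne. Partner A is `[CH2:4]=[N+:1]1CCC(=O)[N-:8]1`, which bears N1, C4 and N8, and partner B is `C[C:6]#[C:3]c1ccc(F)cc1`, which bears C3 and C6.

I fix the atoms before anything else. N1 carries the formal plus charge. It holds C4, a methylene end, by a double bond. N8 carries the formal minus charge and sits beside the carbonyl carbon. N1 and N8 are bonded to each other. C3 bears the fluorophenyl ring. C6 bears the methyl group. C3 and C6 share the triple bond. Two bonds form: C4-C3 and N8-C6. C4-N1 drops to a single bond. C3-C6 ends as a double bond. The drawn product holds two fused five-membered rings.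

Now I follow the forecaster. The forecaster mistook C4 for the more nucleophilic end, which in an azomethine imine is the terminal nitrogen, N8. On that mistaken premise, it reasoned that N8 was a weaker nucleophile, with its charge delocalized into the carbonyl. N8-C6 should then stay the longer forming bond at the saddle point. The forecaster argued that the linear alkyne had to bend, and that substituents on both alkyne carbons would add cost. It judged that carbonyl delocalization would stabilize the dipole and raise the barrier. The forecaster guessed a figure for the barrier from these costs. It reasoned that a strongly exothermic step should reach its saddle point early. Both forming bonds should then stay stretched, and the forecaster guessed a length for each.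

I take the geometry now. The optimised saddle point has a C4-C3 distance of 2.17 Å at the transition state. The forecast of 2.20 Å for C4-C3 turned out 0.03 Å too long, which counts as a hit. The other new bond comes in with an N8-C6 distance of 2.30 Å. The forecast of 2.50 Å for N8-C6 turned out 0.20 Å too long. In the product I read a C4-C3 distance of 1.52 Å at the product end of the path and an N8-C6 distance of 1.39 Å.

How far have the bonds come? I need one convention for that: by bond order is meant the Wiberg bond order in the IAO basis, by charge the IAO charge, at B3LYP-D3(BJ)/def2-SVP. The saddle point carries C4-C3 with a bond order of 0.34 at the transition state and N8-C6 with a bond order of 0.25. The two drawn multiple bonds stand at C4-N1 with a bond order of 1.40 and C3-C6 with a bond order of 2.37. I turn these into progress. C4-C3 has made 34% of its change in bond order. N8-C6 has made 23% of its change in bond order. The two forming bonds have made 29% of their change in bond order on average. The calculation also assigns a synchronicity of 0.81 at the transition state. Along the path the bonds change in one stage. The blind forecast that the transition state would be early holds: the saddle point is early.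

Energies come next, and I settle their terms once: the setting, unless another is named: electronic energy, ωB97M-V/def2-TZVP//B3LYP-D3(BJ)/def2-SVP, the gas phase, with a barrier measured from the separated molecules. I begin with the whole step. The calculation gives a -58.1 kcal/mol reaction energy in electronic energy between the separate, relaxed molecules of the two sides at ωB97M-V/def2-TZVP//B3LYP-D3(BJ)/def2-SVP in the gas phase.

Which orbital pair sits closer across the two partners? The gap from the HOMO of partner B to the LUMO of partner A at B3LYP-D3(BJ)/def2-SVP, 4.5 eV, is smaller than the gap from the HOMO of partner A to the LUMO of partner B at B3LYP-D3(BJ)/def2-SVP, 5.3 eV.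

What does it cost to bring the partners into shape, and what comes back between them? The 12.1 kcal/mol of electronic energy to distort partner A, the 13.4 kcal/mol of electronic energy to distort partner B and the electronic interaction energy of -19.0 kcal/mol between them add up to the barrier of 6.5 kcal/mol in electronic energy above the separated molecules at B3LYP-D3(BJ)/def2-SVP in the gas phase.

The barrier, counted from the separated molecules, rises by 3.1 kcal/mol on the way from the gas phase into the SMD (solvation model based on density) continuum model of toluene, at B3LYP-D3(BJ)/def2-SVP, in electronic energy. The barrier, counted from the separated molecules, rises by 5.5 kcal/mol on the way from the gas phase into the SMD (solvation model based on density) continuum model of acetonitrile, at B3LYP-D3(BJ)/def2-SVP, in electronic energy.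

I return to the gas phase and go through the methods one by one. With the saddle point and the minima on both sides kept as optimised at B3LYP-D3(BJ)/def2-SVP, the barrier in electronic energy above the separated molecules in the gas phase comes to 6.5 kcal/mol at B3LYP-D3(BJ)/def2-SVP, 11.0 kcal/mol at B3LYP-D3(BJ)/def2-TZVP, 8.4 kcal/mol at M06-2X/6-31G(d), 5.2 kcal/mol at PBE0-D3(BJ)/def2-SVP and 10.8 kcal/mol at ωB97M-V/def2-TZVP. The blind forecast of 18.0 kcal/mol for the barrier in electronic energy above the separated molecules at ωB97M-V/def2-TZVP//B3LYP-D3(BJ)/def2-SVP in the gas phase turned out 7.2 kcal/mol too high.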